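Which groups sit on or next to the reacting atoms in `O=C1CC[N+:4](=[CH2:8])[N-:3]1.C[C:6]#[C:9]c1cccc(F)c1>>C[C:6]1=[C:9](c2cccc(F)c2)[N:3]2C(=O)CC[N:4]2[CH2:8]1`?

As drawn, from left to right, this step is a 1,3-dipolar cycloaddition of an azomethine imine to an alkyne.

What surrounds the two nitrogens of the left-hand molecule? They belong to a five-membered ring, whose other members are two methylene carbons and a carbonyl carbon. N3 bears the formal negative charge and stands between N4 and the carbonyl carbon, and the carbonyl group is the one directly attached to this nitrogen. N4 bears the formal positive charge. Besides N3, it is bonded to a ring methylene carbon and, by a double bond, to C8, a methylene end outside the ring.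

What sits on the alkyne? C6 carries a methyl group. C9 carries a phenyl ring with a fluorine at the meta position.

Which bonds change? Two bonds form. C8-C6 joins the methylene end to the methyl-bearing carbon, and N3-C9 joins the negatively charged nitrogen to the aryl-bearing carbon. C8-N4 drops to a single bond. C6-C9, drawn triple in the alkyne, is drawn double in the product.

What does the product look like? Both nitrogens are neutral as drawn in `C[C:6]1=[C:9](c2cccc(F)c2)[N:3]2C(=O)CC[N:4]2[CH2:8]1`. Its new ring of five atoms, C6, C9, N3, N4 and C8, shares both nitrogens with the old one.

Barriers are told in electronic energy, at B3LYP-D3(BJ)/def2-SVP; the structures are the gas-phase ones throughout, and a solvent model is laid on them in single-point calculations; every barrier is taken from the separated molecules.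

This step has a barrier of 6.1 kcal/mol in the gas phase and one of 10.4 kcal/mol in a conductor-like polarizable continuum model of acetonitrile; that makes a shift of +4.3 kcal/mol.

Taking the 187 counted steps of the class together, the shift of the barrier has +3.1 kcal/mol as its median and +1.7 kcal/mol to +5.7 kcal/mol as the span of eight in ten; this step is one of the counted; it lies within that span.

For a further step that belongs to this class, to get the barrier in the conductor-like model of acetonitrile, add 3.1 kcal/mol to the one in the gas phase; the margin on that is 2.6 kcal/mol, the span's greatest distance from the median; such a margin leaves the continuum model's own error aside; with 2.6 kcal/mol of margin on 3.1 kcal/mol, eight cases of ten share the sign of the shift, while its size runs from +1.7 kcal/mol to +5.7 kcal/mol.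

Worked through for this step, 6.1 kcal/mol plus 3.1 kcal/mol equals 9.2 kcal/mol; in the conductor-like model of acetonitrile the calculation finds 10.4 kcal/mol; the gap, 1.2 kcal/mol, lies inside the margin; without the 3.1 kcal/mol of the rule the gap is 4.3 kcal/mol.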